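`Clc1ccccc1[S@:9](=[O:7])[S:5][CH2:2]c1ccccc1`

Start with the ring of five atoms at the saddle point, the ring in which the bonds change: H2, C2, S5, S9 and O7, all but the hydrogen labelled in the reaction as drawn, `Clc1ccccc1[S@:9](=[O:7])[S:5][CH2:2]c1ccccc1>>Clc1ccccc1[S:9][OH:7].c1ccc([CH:2]=[S:5])cc1`. What can you read off it? S9 carries O7 and a chlorine-bearing benzene ring, S5 links S9 to C2, and C2 holds H2 and a phenyl ring. Now go round to the right-hand side. H2-O7 forms, H2-C2 breaks and S5-S9 breaks. C2-S5 rises to a double bond, and S9-O7 drops to a single bond. As drawn, from left to right, this step is a syn elimination of a thiosulfinate over five centres, giving a thiocarbonyl compound and a sulfenic acid.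

You have one set of geometries here: the saddle point and the minima on both sides were optimised at B3LYP-D3(BJ)/def2-SVP in the gas phase, and each other level you meet below is a single point on those geometries. Three questions stand open. How high is the barrier at each level? What does the reaction energy come to? And by how much does each level differ from the level of the geometry? Unless the sentence names something else, read every energy as electronic energy at B3LYP-D3(BJ)/def2-SVP in the gas phase and every barrier as measured from the reactant at its lowest located minimum.

How high, then? The calculation finds a 13.7 kcal/mol barrier above the reactant at its lowest located minimum, in electronic energy at B3LYP-D3(BJ)/def2-SVP in the gas phase. Now take the single points one at a time. The first of them gives a 17.0 kcal/mol barrier above the reactant at its lowest located minimum, in electronic energy at B3LYP/6-31G(d)//B3LYP-D3(BJ)/def2-SVP in the gas phase. The second, on the same basis set, brings a 19.3 kcal/mol barrier above the reactant at its lowest located minimum, in electronic energy at M06-2X/6-31G(d)//B3LYP-D3(BJ)/def2-SVP in the gas phase. The third yields a 13.8 kcal/mol barrier above the reactant at its lowest located minimum, in electronic energy at PBE0-D3(BJ)/def2-SVP//B3LYP-D3(BJ)/def2-SVP in the gas phase. The fourth comes out with a 24.9 kcal/mol barrier above the reactant at its lowest located minimum, in electronic energy at ωB97X-D/def2-TZVP//B3LYP-D3(BJ)/def2-SVP in the gas phase.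

What about the two sides of the step? Begin again at the level of the geometry, where you have a reaction energy that comes to 9.4 kcal/mol between the separate, relaxed molecules of the two sides, in electronic energy at B3LYP-D3(BJ)/def2-SVP in the gas phase. The first single point gives a reaction energy that comes to 2.5 kcal/mol between the separate, relaxed molecules of the two sides, in electronic energy at B3LYP/6-31G(d)//B3LYP-D3(BJ)/def2-SVP in the gas phase. The second brings a reaction energy that comes to 7.2 kcal/mol between the separate, relaxed molecules of the two sides, in electronic energy at M06-2X/6-31G(d)//B3LYP-D3(BJ)/def2-SVP in the gas phase. The third yields a reaction energy that comes to 11.9 kcal/mol between the separate, relaxed molecules of the two sides, in electronic energy at PBE0-D3(BJ)/def2-SVP//B3LYP-D3(BJ)/def2-SVP in the gas phase. The fourth comes out with a reaction energy that comes to 15.1 kcal/mol between the separate, relaxed molecules of the two sides, in electronic energy at ωB97X-D/def2-TZVP//B3LYP-D3(BJ)/def2-SVP in the gas phase.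

Now go back to the barriers and set each single point against the level of the geometry, in the same order. Take the first: with B3LYP-D3(BJ)/def2-SVP as the reference, B3LYP/6-31G(d)//B3LYP-D3(BJ)/def2-SVP gives a barrier, counted from the reactant at its lowest located minimum, that is 3.3 kcal/mol higher, in electronic energy in the gas phase. Then the second: with B3LYP-D3(BJ)/def2-SVP as the reference, M06-2X/6-31G(d)//B3LYP-D3(BJ)/def2-SVP gives a barrier, counted from the reactant at its lowest located minimum, that is 5.6 kcal/mol higher, in electronic energy in the gas phase. For the third, with B3LYP-D3(BJ)/def2-SVP as the reference, PBE0-D3(BJ)/def2-SVP//B3LYP-D3(BJ)/def2-SVP moves the barrier, counted from the reactant at its lowest located minimum, by no more than 0.1 kcal/mol, in electronic energy in the gas phase: the two values count as about the same. And for the fourth, with B3LYP-D3(BJ)/def2-SVP as the reference, ωB97X-D/def2-TZVP//B3LYP-D3(BJ)/def2-SVP gives a barrier, counted from the reactant at its lowest located minimum, that is 11.2 kcal/mol higher, in electronic energy in the gas phase.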